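The reactant `COC(OC)[C:6]1=[CH:1][C:3](=[O:5])[C:2](=[O:8])[O:9]1` is a five-membered ring with two neighbouring carbonyl groups and a dimethoxymethyl group on the ring. C2 carries the carbonyl oxygen O8 and sits between the ring oxygen O9 and C3. C3 carries O5 and is joined to C1. C6 bears the dimethoxymethyl group and is joined to O9 and, by a double bond, to C1.

The step as drawn is `COC(OC)[C:6]1=[CH:1][C:3](=[O:5])[C:2](=[O:8])[O:9]1>>COC(OC)[C:6]([CH:1]=[C:3]=[O:5])=[O:9].[C-:2]#[O+:8]`. As drawn, from left to right, this step is a loss of carbon monoxide from a furan-2,3-dione to an alpha-oxoketene. Two bonds break, O9-C2 and C2-C3, and C2 departs with O8 as carbon monoxide. The chain left behind runs O9, C6, C1, C3, O5.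

Which of the two bonds should give way sooner? The forecaster reasoned that C2-C3 should be weak from the start because it joins two carbonyl carbons. It expected carbanion character at C3 to spread into O5 and toward C1 as the ketene forms, which would ease the stretch, but this picture is probably mistaken, since C3 becomes the ketene's electrophilic central carbon. The forecaster argued that O9-C2 should have partial double-bond character from donation of an O9 lone pair into the lactone carbonyl. It expected that donation to strengthen as C2 begins to leave. The forecaster concluded that C2-C3 would lengthen first and that O9-C2 would follow behind the transition state. The path should then run in two stages through a single saddle point. That saddle point should lie midway, since the ring would have to open substantially before the new ketene and carbon monoxide pay back the cost of the broken bonds. The forecaster guessed a single value for the barrier.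

Now to the calculation. What follows is electronic energy at B3LYP-D3(BJ)/def2-SVP in the gas phase wherever nothing else is named, with each barrier counted from the minimum at the reactant end of the path. The bond orders are of Wiberg's kind, in the IAO basis.

Look at O9-C2 and C2-C3 on the climb. 24% into the stretch of the path in which the bonds change, the electronic energy at B3LYP-D3(BJ)/def2-SVP in the gas phase stands at 19.6 kcal/mol above the minimum at the reactant end of the path; O9-C2 is 1.80 Å long (bond order 0.51), C2-C3 is 1.77 Å long (0.69).

Where does the transition state lie? The transition state lies at 47% of the stretch of the path in which the bonds change. The blind forecast that the transition state would be central does not hold: judged by how far the bond changes have come, the transition state is late.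

How high is that transition state? The calculation gives a barrier in electronic energy above the minimum at the reactant end of the path at B3LYP-D3(BJ)/def2-SVP in the gas phase that comes to 25.7 kcal/mol. Beside it stands a barrier in electronic energy above the minimum at the reactant end of the path at ωB97M-V/def2-TZVP//B3LYP-D3(BJ)/def2-SVP in the gas phase that comes to 26.9 kcal/mol. As to the height, the blind forecast of 30.0 kcal/mol for the barrier in electronic energy above the minimum at the reactant end of the path at B3LYP-D3(BJ)/def2-SVP in the gas phase came out 4.3 kcal/mol too high.

Do O9-C2 and C2-C3 change together or one after the other? O9-C2 is half changed at 26% of the stretch of the path in which the bonds change, and C2-C3 is half changed at 43% of that stretch. The blind forecast that C2-C3 would change before O9-C2 along the path does not hold: along the path C2-C3 lags behind O9-C2. For the profile as a whole, the forecast that the path would run in two stages does not hold: along the path the bonds change in one stage.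

Now look again at O9-C2 and C2-C3. 98% into the stretch of the path in which the bonds change, the electronic energy at B3LYP-D3(BJ)/def2-SVP in the gas phase stands at 19.5 kcal/mol above the minimum at the reactant end of the path; O9-C2 is 2.47 Å long (bond order 0.07), C2-C3 is 2.68 Å long (0.05).

At 98% of that stretch the path is not yet at its end: the energy there lies 3.7 kcal/mol above the minimum at the product end of the path. The step has a reaction energy in electronic energy between the minima at the two ends of the path at B3LYP-D3(BJ)/def2-SVP in the gas phase that comes to 15.8 kcal/mol.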